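`CC/[CH:1]=[N+:7](/C)[O-:4].CC[CH:2]=[S:6]`

Two new bonds have to be made, C1-S6 and O4-C2, and the reaction as drawn is `CC/[CH:1]=[N+:7](/C)[O-:4].CC[CH:2]=[S:6]>>CC[C@@H:1]1[N:7](C)[O:4][C@@H:2](CC)[S:6]1`. In the same step C1-N7 drops to a single bond, and S6-C2 drops to a single bond.

Start with the left side. In `CC/[CH:1]=[N+:7](/C)[O-:4]` the three atoms C1, N7 and O4 form a chain with N7 in the middle; N7 carries a formal plus charge and a methyl group, O4 carries a formal minus charge, and C1 carries an ethyl group and one hydrogen. In `CC[CH:2]=[S:6]` C2 is double-bonded to S6 and carries an ethyl group and one hydrogen.

Pairing the ends, the carbon end of the chain takes the sulfur, and the oxygen end takes the carbon of the partner. The product `CC[C@@H:2]1[O:4][N:7](C)[C@@H:1](CC)[S:6]1` has a five-membered ring and no formal charges. Going round it, C1 is joined to N7, N7 to O4, O4 to C2, C2 to S6 and S6 to C1. N7 keeps its methyl group, and C1 and C2 keep their ethyl groups, each of these two carbons being drawn as a stereocentre.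

The step drawn here, read from left to right, is a 1,3-dipolar cycloaddition of a nitrone to a thiocarbonyl group.

Now the path, from the reactant end. Energies are given in electronic energy at B3LYP-D3(BJ)/def2-SVP in the gas phase and a barrier is counted from the complex of the two partners, unless something else is named. The bond orders are of Wiberg's kind, in the IAO basis and the charges are IAO charges.

Look at the atoms of the new bonds, C1 with S6 and O4 with C2: once 1% of the stretch of the path in which the bonds change lies behind, the electronic energy at B3LYP-D3(BJ)/def2-SVP in the gas phase has come to 0.9 kcal/mol above the complex of the two partners; C1-S6 measures 2.96 Å (bond order 0.07), O4-C2 measures 2.50 Å (0.12).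

How high is the top of the climb? The step has a barrier that comes to 3.3 kcal/mol above the complex of the two partners, in electronic energy at B3LYP-D3(BJ)/def2-SVP in the gas phase. Beside it stands a barrier that comes to 4.5 kcal/mol above the complex of the two partners, in electronic energy at ωB97M-V/def2-TZVP//B3LYP-D3(BJ)/def2-SVP in the gas phase.

Where does the transition state lie? The transition state comes at 43% of the stretch of the path in which the bonds change. How far have the two new bonds come at that place? At the transition state the two forming bonds stand, on average, at 32% of their change in bond order; under 40% counts as early and over 60% as late, so it is early; the per cent of the stretch measures something else, the place on the way. Along the path the bonds change in one stage. The shape at the transition state is endo, with the ethyl group on C2, the partner's thiocarbonyl carbon, pointing to the side of N7, the dipole's middle atom.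

Beyond the transition state, look again at C1-S6 and O4-C2: once 74% of the stretch of the path in which the bonds change lies behind, the electronic energy at B3LYP-D3(BJ)/def2-SVP in the gas phase has come to 4.2 kcal/mol below the complex of the two partners; C1-S6 measures 2.30 Å (bond order 0.62), O4-C2 measures 1.62 Å (0.77). From the point at 74% of that stretch the energy has 13.9 kcal/mol yet to fall to the minimum at the product end of the path. For the whole step the calculation finds a reaction energy that comes to -18.1 kcal/mol between the minima at the two ends of the path, in electronic energy at B3LYP-D3(BJ)/def2-SVP in the gas phase.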